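I start from the drawing: `C[C:9]1(C)[O:4][CH:2]=[C:3]1C1CC1>>C[C:9](C)=[C:3](C1CC1)[CH:2]=[O:4]`.

O4-C9 has to break, and no new pair of atoms gets joined. O4-C2 rises to a double bond. C3-C9 rises to a double bond. C2-C3 drops to a single bond. The reactant holds a four-membered ring beside its cyclopropyl group. The two methyl groups stay on C9, and the cyclopropyl group stays on C3. C2 keeps its hydrogen and ends up as an aldehyde carbon. The step drawn here, read from left to right, is a four-electron ring opening of a 2H-oxete.

One saddle point lies between these two structures. What number do I call its barrier? How far does that number move when I switch the kind of energy? How far when I switch the level, and how far when I switch the medium? And where does the step end?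

I fix my reference now. Energies are given in electronic energy at ωB97M-V/def2-TZVP//B3LYP-D3(BJ)/def2-SVP in the gas phase, unless something else is named, and a barrier is counted from the reactant at its lowest located minimum. The calculation gives a 29.2 kcal/mol barrier in electronic energy above the reactant at its lowest located minimum at ωB97M-V/def2-TZVP//B3LYP-D3(BJ)/def2-SVP in the gas phase. That is my starting number.

Now I go through the kinds of energy, one at a time. Zero-point energy comes in, and I have a 27.5 kcal/mol barrier in electronic energy with zero-point energy above the reactant at its lowest located minimum at ωB97M-V/def2-TZVP//B3LYP-D3(BJ)/def2-SVP in the gas phase. The enthalpy of activation is the difference in enthalpy between the saddle point and the reactant. Enthalpy then gives a 27.5 kcal/mol barrier in enthalpy above the reactant at its lowest located minimum at ωB97M-V/def2-TZVP//B3LYP-D3(BJ)/def2-SVP in the gas phase. Moving on to free energy, I write down a 27.5 kcal/mol barrier in free energy (harmonic, 1 atm) above the reactant at its lowest located minimum at ωB97M-V/def2-TZVP//B3LYP-D3(BJ)/def2-SVP in the gas phase. With the low modes treated after Grimme, I write down a 27.4 kcal/mol barrier in free energy (low modes after Grimme, 1 atm) above the reactant at its lowest located minimum at ωB97M-V/def2-TZVP//B3LYP-D3(BJ)/def2-SVP in the gas phase. The standard state is my next switch. Taking the harmonic modes, I note a 27.5 kcal/mol barrier in free energy (harmonic, 1 M) above the reactant at its lowest located minimum at ωB97M-V/def2-TZVP//B3LYP-D3(BJ)/def2-SVP in the gas phase. Taking the Grimme modes again, I note a 27.4 kcal/mol barrier in free energy (low modes after Grimme, 1 M) above the reactant at its lowest located minimum at ωB97M-V/def2-TZVP//B3LYP-D3(BJ)/def2-SVP in the gas phase.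

Same geometries, other levels. Keeping the structures of the saddle point and of the minima on both sides as B3LYP-D3(BJ)/def2-SVP gave them, the barrier in electronic energy above the reactant at its lowest located minimum in the gas phase is 25.6 kcal/mol at B3LYP-D3(BJ)/def2-SVP, 24.9 kcal/mol at B3LYP-D3(BJ)/6-31G(d), 33.0 kcal/mol at M06-2X/6-31G(d) and 29.2 kcal/mol at ωB97M-V/def2-TZVP. I compare two of these with the level that made the geometries. From B3LYP-D3(BJ)/def2-SVP to B3LYP-D3(BJ)/6-31G(d)//B3LYP-D3(BJ)/def2-SVP the barrier, counted from the reactant at its lowest located minimum, moves by 0.7 kcal/mol, which counts as about the same; both barriers are in electronic energy in the gas phase. From B3LYP-D3(BJ)/def2-SVP to M06-2X/6-31G(d)//B3LYP-D3(BJ)/def2-SVP the barrier, counted from the reactant at its lowest located minimum, rises by 7.4 kcal/mol; both barriers are in electronic energy in the gas phase.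

Then the medium, my last switch. One solvent goes through both continuum models. The barrier, counted from the reactant at its lowest located minimum, falls by 2.1 kcal/mol on the way from the gas phase into a conductor-like polarizable continuum model of acetonitrile, at B3LYP-D3(BJ)/def2-SVP, in electronic energy. The barrier, counted from the reactant at its lowest located minimum, falls by 1.7 kcal/mol on the way from the gas phase into the SMD (solvation model based on density) continuum model of acetonitrile, at B3LYP-D3(BJ)/def2-SVP, in electronic energy. The other solvent goes through the same two. The barrier, counted from the reactant at its lowest located minimum, falls by 1.1 kcal/mol on the way from the gas phase into a conductor-like polarizable continuum model of toluene, at B3LYP-D3(BJ)/def2-SVP, in electronic energy. The barrier, counted from the reactant at its lowest located minimum, moves by 0.8 kcal/mol, which counts as about the same, on the way from the gas phase into the SMD (solvation model based on density) continuum model of toluene, at B3LYP-D3(BJ)/def2-SVP, in electronic energy.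

Now the end of the path. The step has a reaction energy of -22.1 kcal/mol in electronic energy between the minima at the two ends of the path at B3LYP-D3(BJ)/def2-SVP in the gas phase. It also has a reaction energy of -17.9 kcal/mol in electronic energy between the minima at the two ends of the path at ωB97M-V/def2-TZVP//B3LYP-D3(BJ)/def2-SVP in the gas phase.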